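`C[CH2:3][N:7](N)[C:5](N)=O`

Which of the bonds C5-H3, C3-H3, N7-C5 and C3-N7 are made, broken or changed in `C[CH2:3][N:7](N)[C:5](N)=O>>C/[CH:3]=[N:7]/N.N[CH:5]=O`, and what do the reacting atoms bear on each side? A class here gathers steps in which the same bonds change; in this step a carbon-hydrogen bond forms, a carbon-hydrogen bond breaks, a carbon-nitrogen bond breaks and a carbon-nitrogen single bond becomes a double bond; its fellow members are steps that start from one molecule, from two public data sets, recomputed here. In the steps of one class the same bonds change and the same ones share an atom; the members have at most 10 non-hydrogen atoms. C5-H3 forms, C3-H3 and N7-C5 break, and C3-N7 rises to a double bond. The one starting molecule, `C[CH2:3][N:7](N)[C:5](N)=O`, is a urea in which one nitrogen, N7, carries three groups: an amino group, the ethyl group through its methylene carbon C3, and the carbonyl carbon C5. C3 bears a methyl group and two hydrogens, and H3 is one of these two. C5 bears the carbonyl oxygen and another amino group. C3 and C5 are both bonded to N7, two bonds apart. At the saddle point the reacting atoms C3, N7, C5 and H3 form a ring of four atoms. Two molecules come out of the one. One is the hydrazone `C/[CH:3]=[N:7]/N`, whose new double bond joins C3 to N7; C3 now bears the methyl group and one hydrogen, and N7 bears the amino group. The other is formamide, `N[CH:5]=O`, in which C5 has the former H3 as its new substituent beside the oxygen and the amino group. One level throughout, B3LYP-D3(BJ)/def2-SVP, gas phase, geometries and harmonic frequencies included; in this class one molecule passes through the saddle point; each barrier is taken from the minimum at the reactant end of the path. A barrier with zero-point energy is the electronic barrier plus the change in the energy that vibrations retain at absolute zero. This step's barrier goes from 92.5 kcal/mol in electronic energy to 88.4 kcal/mol with zero-point energy: by -4.1 kcal/mol. Counted over 83 of the class's steps, the correction has a median of -4.1 kcal/mol; the middle four fifths reach from -5.1 kcal/mol to -3.6 kcal/mol; the step told here lies inside that range. For a further step of the class: its electronic barrier less 4.1 kcal/mol, margin 1.0 kcal/mol: enough in at least four of five counted steps. On this step the rule predicts 88.4 kcal/mol, the calculation finds 88.4 kcal/mol, 0.0 kcal/mol away, inside the margin.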